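Which bonds have to be made and which have to be broken in `N#Cc1ccc([N:7]=[N+:3]=[N-:5])cc1.NC(=O)[CH:6]=[CH2:2]>>N#Cc1ccc([N:7]2[N:3]=[N:5][CH2:2][C@@H:6]2C(N)=O)cc1`?

The step drawn here, read from left to right, is a 1,3-dipolar cycloaddition of an azide to an alkene.

Two bonds have to be made, N7-C6 and N5-C2, and it helps to take the molecules one at a time to see where they come from. On the left stands an aryl azide, `N#Cc1ccc([N:7]=[N+:3]=[N-:5])cc1`: a benzene ring with a cyano group on one carbon and, directly opposite it, a chain of three nitrogen atoms. N7 is the chain atom attached to the ring, N3 is the middle atom with a formal plus charge, and N5 is the end atom with a formal minus charge. The other molecule is acrylamide, `[CH2:2]=[CH:6]C(N)=O`. Its double bond is C6-C2: C6 carries the primary amide group and one hydrogen, and C2 is a methylene end.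

On the right stands a single molecule, `N#Cc1ccc([N:7]2[N:3]=[N:5][CH2:2][C@@H:6]2C(N)=O)cc1`, with a new ring of five atoms: N7, N3, N5, C2 and C6. N7-C6 and N5-C2 are the two new bonds that close it. As for your second question, no link between two atoms is lost outright: N7-N3 drops to a single bond, and C6-C2 drops to a single bond. The formal charges on N3 and N5 are absent from the product as drawn. The aryl group now sits on ring atom N7 and the primary amide group on its neighbour C6, which is drawn with one definite configuration.

Throughout this class two molecules become one; each reaction energy is the difference between the separate, relaxed molecules of the two sides: what the product side has, less what the reactant side has; the geometries, the harmonic frequencies and the energies all come from one level, B3LYP-D3(BJ)/def2-SVP in the gas phase. This step's reaction energy is -29.4 kcal/mol in electronic energy and -25.3 kcal/mol with zero-point energy: a correction of +4.1 kcal/mol. Every vibration keeps some energy even at absolute zero, its zero-point energy; where two molecules join, part of their translation and rotation turns into new vibrations, which add to the product side's zero-point energy. Leaving the class aside and counting all 22,029 computed steps in which two molecules become one, none larger than 28 non-hydrogen atoms, the middle one of the corrections is +4.5 kcal/mol; four in five stay between +3.4 kcal/mol and +5.6 kcal/mol; for a step whose class is not counted, that gives: electronic reaction energy plus 4.5 kcal/mol, margin 1.1 kcal/mol. That margin comes from the classes counted, most of them cycloadditions, and holds less often outside them. Among 636 counted steps of this class the median correction is +4.0 kcal/mol; +3.6 kcal/mol to +4.5 kcal/mol holds four in five; the step told here stands inside that range. To estimate the reaction energy with zero-point energy of a further step of this class, add 4.0 kcal/mol to its electronic reaction energy and allow 0.5 kcal/mol, that range's farthest reach from its median; the two margins come from how far the corrections scatter; the error of the level itself is in neither. Worked on this step, the rule by the count of molecules gives -24.9 kcal/mol; computed: -25.3 kcal/mol; 0.4 kcal/mol apart, inside the count's margin of 1.1 kcal/mol. By the class's rule the estimate is -29.4 kcal/mol plus 4.0 kcal/mol, or -25.4 kcal/mol: a gap of 0.1 kcal/mol to the computed -25.3 kcal/mol, inside that rule's margin of 0.5 kcal/mol; on this step the class's rule is the closer of the two.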